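`N#C[C:2]1=[CH:6]C[CH:8]=[CH:5]1.FC(F)(F)[CH:1]=[O:4]>>N#C[C:2]1=[CH:5][C@H:8]2C[C@@H:6]1[O:4][C@H:1]2C(F)(F)F`

`C[C:2]1=[CH:6]C[CH:8]=[CH:5]1.FC(F)(F)[CH:1]=[O:4]>>C[C:2]1=[CH:5][C@H:8]2C[C@@H:6]1[O:4][C@H:1]2C(F)(F)F`

Read from left to right, both reactions drawn here are of one class: each is a hetero-Diels-Alder reaction of a diene with a heterodienophile.

The cyano member and the methyl member share their partner and their bond changes. The partner is trifluoroacetaldehyde: a carbonyl, C1 double-bonded to O4, with a hydrogen and a trifluoromethyl group on C1. The other molecule in each reaction is a cyclopentadiene, a ring of five carbons with the double bonds C2-C6 and C8-C5, joined through the single bond C5-C2; a methylene carbon closes the ring between C6 and C8, the two diene ends. Two bonds form, C8-C1 and C6-O4, in the same step, and no bond breaks. C1-O4 drops to a single bond, as do C2-C6 and C8-C5, and C5-C2 rises to a double bond. The one change sits on C2: the cyano member carries a cyano group there, the methyl member a methyl group. C2 is an inner carbon of the diene. It forms no new bond itself, and it stands next to C6, the atom that takes up the oxygen. Each product is a bicyclic ether: a new six-membered ring of C1, O4, C6, C2, C5 and C8, bridged by the old methylene carbon across C6 and C8. The trifluoromethyl group stays on C1, and the varied group stays on C2, now on the double bond to C5.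

One set of geometries, from the gas phase, serves both media; for either member a barrier is the height above the separated molecules; the numbers compared are electronic energies at B3LYP-D3(BJ)/def2-SVP; gaps of 1.0 kcal/mol or less are left uncalled.

In the gas phase the barrier is 8.9 kcal/mol for the cyano member and 5.5 kcal/mol for the methyl member; the gap is 3.4 kcal/mol, and the lower barrier is the methyl member's.

For the cyano member the barrier in a conductor-like polarizable continuum model of toluene is 8.6 kcal/mol, for the methyl member it is 5.0 kcal/mol: the two lie 3.6 kcal/mol apart, and the methyl member has the lower barrier.

From the gas phase to the conductor-like model of toluene the cyano member's barrier moves by -0.3 kcal/mol and the methyl member's by -0.5 kcal/mol; taken as the methyl member's barrier less the cyano member's, the gap is -3.4 kcal/mol in the gas phase and -3.6 kcal/mol in the conductor-like model of toluene, a move of 0.2 kcal/mol.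

Taking the counted pairs of the class together, 1,477 pairs of 1,342 reactions, the sizes of the moves have these medians: 0.6 kcal/mol for a barrier, 0.3 kcal/mol for a gap; for eight of ten gaps the move is 0.7 kcal/mol or less; where the gap is called in the gas phase, in 1,087 pairs, the order holds in the conductor-like model of toluene in 1,044, turns in none and is too close to call in 43; the class's count takes in this pair too.

Where a further pair of the class comes in, what the gap is in the gas phase serves as the estimate in the conductor-like model of toluene, and eight of ten stay within 0.7 kcal/mol of that; a barrier by itself moves by 0.6 kcal/mol in the median, at least twice as far as a gap (0.3 kcal/mol); how true the continuum model is lies outside these numbers.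

This pair's own move of the gap, 0.2 kcal/mol, lies within the 0.7 kcal/mol that covers eight cases of ten; the pair's order holds: the methyl member has the lower barrier in the gas phase and in the conductor-like model of toluene.

How often such an estimate holds was counted on some computed cases of the class; for further cases it may hold less often.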